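The methyl member is `C[CH:3]=[C:1]=O.FC(F)C[CH:9]=[O:4]>>C[C@@H:3]1[C:1](=O)[O:4][C@@H:9]1CC(F)F`, and the fluoro member is `O=[C:1]=[CH:3]F.FC(F)C[CH:9]=[O:4]>>O=[C:1]1[C@@H:3](F)[C@@H:9](CC(F)F)[O:4]1`.

Each of the two reactions drawn here, read from left to right, is a [2+2] cycloaddition of a ketene with a carbonyl compound to a beta-lactone.

The two structures differ at one position: C3 of the ketene carries a methyl group in the methyl member and a fluorine atom in the fluoro member, with one hydrogen beside it in each. In both ketenes C3 is double-bonded to C1, and C1 is double-bonded to an oxygen atom that stays on it as a carbonyl oxygen. The partner is the same aldehyde in both members: its carbonyl carbon C9 is double-bonded to O4 and carries one hydrogen and a methylene group, and that methylene group is attached to a carbon bearing two fluorine atoms. In both members two bonds form: C3-C9 forms between the substituted ketene carbon and the aldehyde carbon, and C1-O4 forms between the central ketene carbon and the aldehyde oxygen. C3-C1 drops to a single bond, and C9-O4 drops to a single bond. The changed group stands directly on a reacting atom, C3, which gains a bond to C9. The product of each member is a four-membered ring of C1, C3, C9 and O4, with C1 as its carbonyl carbon; C3 keeps the methyl group or the fluorine atom, and C9 keeps the fluorinated side chain.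

A gap is called only where it is larger than 1.0 kcal/mol; for either member a barrier is the height above the separated molecules; the energies in both media rest on the geometries optimised in the gas phase; the numbers compared are electronic energies at B3LYP-D3(BJ)/def2-SVP.

The methyl member's barrier stands at 18.9 kcal/mol and the fluoro member's at 8.1 kcal/mol in the gas phase: the two lie 10.8 kcal/mol apart, and the fluoro member has the lower barrier.

In a conductor-like polarizable continuum model of acetonitrile, the methyl member has a barrier of 20.1 kcal/mol and the fluoro member one of 10.1 kcal/mol, a gap of 10.0 kcal/mol with the fluoro member as the lower.

Set against the gas phase, the conductor-like model of acetonitrile moves the methyl member's barrier by +1.2 kcal/mol and the fluoro member's by +2.0 kcal/mol; the gap, the fluoro member's barrier less the methyl member's, goes from -10.8 kcal/mol to -10.0 kcal/mol: a move of 0.8 kcal/mol.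

For the 455 pairs counted in this class, which 355 reactions make up, barriers move by 0.9 kcal/mol in the median, gaps by 0.7 kcal/mol, each taken without its sign; in eight of ten pairs the gap moves by 1.5 kcal/mol at most; among the 332 pairs with a called gap in the gas phase the order is the same in the conductor-like model of acetonitrile for 306, the other way round for 5 and too close to call for 21; this pair is among those counted.

For a further pair of this class, the estimate of the gap in the conductor-like model of acetonitrile is the gap in the gas phase, to within 1.5 kcal/mol in eight cases of ten; a single barrier moves further, though by less than twice as much: 0.9 kcal/mol in the median against 0.7 kcal/mol; these numbers leave aside how near the continuum model comes to the truth.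

This pair's own move of the gap, 0.8 kcal/mol, lies within the 1.5 kcal/mol that covers eight cases of ten; and the order stands: the lower barrier is the fluoro member's in the gas phase and in the conductor-like model of acetonitrile.

How often such an estimate holds was counted on some computed cases of the class; for further cases it may hold less often.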